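`C[C:9]#[N+:4][S-:7].CC(=O)O[C:8]1=[CH:6]CCC1>>CC(=O)O[C@@:8]12CCC[C@@H:6]1[C:9](C)=[N:4][S:7]2`

`C[C:9]#[N+:4][S-:7].c1coc([C:8]2=[CH:6]CCC2)n1>>C[C:9]1=[N:4][S:7][C@:8]2(c3ncco3)CCC[C@H:6]12`

One class holds both reactions shown: taken from left to right as drawn, either one is a 1,3-dipolar cycloaddition of a nitrile sulfide to an alkene.

The acetoxy member and the oxazol-2-yl member share one molecule on the left-hand side, the nitrile sulfide `C[C:9]#[N+:4][S-:7]`: a chain of C9, N4 and S7, with a methyl group on C9, a formal positive charge on N4 and a formal negative charge on S7. Beside it stands a substituted cyclopentene, `CC(=O)O[C:8]1=[CH:6]CCC1` in the acetoxy member and `[CH:6]1=[C:8](c2ncco2)CCC1` in the oxazol-2-yl member, with C6-C8 as its ring double bond. The right-hand side is a single molecule: `CC(=O)O[C@@:8]12CCC[C@@H:6]1[C:9](C)=[N:4][S:7]2` in the acetoxy member, `C[C:9]1=[N:4][S:7][C@:8]2(c3ncco3)CCC[C@H:6]12` in the oxazol-2-yl member. In both reactions the right-hand side has two bonds that the left-hand side lacks, C9-C6 and S7-C8, and no bond is gone. C6-C8 is double on the left-hand side and single on the right-hand side; C9-N4 is triple on the left-hand side and double on the right-hand side. Each product holds two five-membered rings that share one bond. The one group changed is the substituent on C8: an acetoxy group, joined through an oxygen atom, or an oxazol-2-yl group, joined through the ring carbon between its oxygen and nitrogen. On both sides of both reactions this group sits directly on C8, an atom whose bonds change.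

Reaction energies are ranked with their signs, the more negative being the lower, and not ranked at 1.0 kcal/mol or less apart; one definition serves both members: right-hand side less left-hand side, taken between the separate, relaxed molecules of the two sides; reactants and products keep their gas-phase structures, and the solvent model is applied to these in a single-point calculation; the four reaction energies are electronic energies, computed at B3LYP-D3(BJ)/def2-SVP.

The acetoxy member has a reaction energy of -46.6 kcal/mol in the gas phase, the oxazol-2-yl member one of -40.7 kcal/mol; the acetoxy member's reaction energy is the lower of the two, by 5.9 kcal/mol.

In a conductor-like polarizable continuum model of acetonitrile the reaction energy of the acetoxy member is -43.7 kcal/mol and that of the oxazol-2-yl member -36.8 kcal/mol, so that the acetoxy member lies 6.9 kcal/mol lower.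

The difference, the oxazol-2-yl member's reaction energy less the acetoxy member's, is what a formal exchange would cost or give: the oxazol-2-yl member's reaction forwards together with the acetoxy member's backwards.

The shifts from the gas phase to the conductor-like model of acetonitrile are +2.9 kcal/mol (the acetoxy member) and +3.9 kcal/mol (the oxazol-2-yl member); the difference reads +5.9 kcal/mol in the gas phase and +6.9 kcal/mol in the conductor-like model of acetonitrile and so changes by 1.0 kcal/mol.

The count for this class covers 1,131 pairs built from 621 reactions: the median sizes are 2.7 kcal/mol for the shift of a reaction energy and 0.8 kcal/mol for the change of a difference; in eight pairs out of ten the change stays at 1.6 kcal/mol or less; ranking is possible in the gas phase for 879 pairs: in the conductor-like model of acetonitrile the ranking comes out the same in 811, opposite in 2, too close to call in 66; this pair is part of that count.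

In the case of one more pair from this class, carry the difference in the gas phase over unchanged; eight times out of ten the difference in the conductor-like model of acetonitrile lies within 1.6 kcal/mol of that; the ranking is kept in 811 of 879 ranked pairs; one reaction energy alone shifts by 2.7 kcal/mol in the median, at least double the 0.8 kcal/mol of a difference; what is measured is the change of medium, not the error of the continuum model.

Held against that rule, this pair's difference changes by 1.0 kcal/mol, within the rule's 1.6 kcal/mol; the acetoxy member stays the lower member, in the gas phase and in the conductor-like model of acetonitrile.

How often such an estimate holds was counted on some computed cases of the class; for further cases it may hold less often.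

With the geometries unchanged, a better level, ωB97M-V/def2-TZVP, gives gas-phase reaction energies of -54.5 kcal/mol for the acetoxy member and -48.5 kcal/mol for the oxazol-2-yl member.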